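Question: what happens to the bonds in the step `O=[C:1]=[C:7](F)F.C1CC1[C:4]#[CH:8]>>O=[C:1]1[C:7](F)(F)[CH:8]=[C:4]1C1CC1`, and how high is its barrier?

Answer: C7-C8 and C1-C4 have to form, so two new bonds are needed. C7-C1 drops to a single bond and C4-C8 drops to a double bond. The step drawn here, read from left to right, is a [2+2] cycloaddition of a ketene with an alkyne to a cyclobutenone. Partner A is `O=[C:1]=[C:7](F)F`, which bears C1 and C7, and partner B is `[CH:8]#[C:4]C1CC1`, which bears C4 and C8. In the drawn structures, C1 carries the oxygen, C7 carries both fluorines, C4 carries the cyclopropyl ring and C8 carries one hydrogen. The new ring of the product has four atoms, all of them carbon. Two questions stay open: do the two new bonds grow at one pace, and which partner gives up electrons?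

The optimised saddle point carries a single imaginary frequency of 295i cm-1. Its forming bonds stand at 2.69 Å for C7-C8 and 1.87 Å for C1-C4 at the transition state. The finished ring has C7-C8 measuring 1.51 Å at the product end of the path and C1-C4 measuring 1.50 Å.

How far has each bond come? Bond orders are Wiberg bond orders in the IAO basis and charges are IAO charges, at B3LYP-D3(BJ)/def2-SVP. In these terms the saddle point has a C7-C8 bond order of 0.12 at the transition state and a C1-C4 bond order of 0.40. On average the two forming bonds stand at 26% of their change in bond order, and this is an early transition state. As for the sequence, along the path C1-C4 changes before C7-C8, and the path has a single stage.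

Charge moves between the partners on the way to this point: partner B has given up 0.23 e of charge at the transition state, while partner A has taken up 0.23 e of charge at the transition state.

Now the height of the climb. The level is ωB97M-V/def2-TZVP//B3LYP-D3(BJ)/def2-SVP in the gas phase, the energies are given in electronic energy and a barrier is counted from the complex of the two partners, unless something else is named. For this step the calculation gives an 11.8 kcal/mol barrier in electronic energy above the complex of the two partners at ωB97M-V/def2-TZVP//B3LYP-D3(BJ)/def2-SVP in the gas phase. What does it cost to bend each partner into its saddle-point shape? Here the electronic distortion energy of partner A at B3LYP-D3(BJ)/def2-SVP in the gas phase, 17.6 kcal/mol, is larger than that of partner B, 3.8 kcal/mol. Where does the step end? The path closes with a -70.6 kcal/mol reaction energy in electronic energy between the minima at the two ends of the path at ωB97M-V/def2-TZVP//B3LYP-D3(BJ)/def2-SVP in the gas phase.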